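Two bonds have to be made in `C[C:7](N)=[CH2:8].[H]/N=N\[CH:5]=N/[H]>>[H]/N=N\[C:5](=N\[H])[CH2:8][CH:7](C)N`, C7-H5 and C8-C5, and one has to be broken, C5-H5. The bonds that change in this step: a carbon-carbon bond forms, a carbon-hydrogen bond forms, a carbon-hydrogen bond breaks and a carbon-carbon double bond becomes a single bond; the members of its class, steps that start from two molecules, drawn from a public data set and recomputed here, share this pattern. The class takes in which changing bonds share an atom and leaves out all else in a structure; in size the members go up to 10 non-hydrogen atoms.

One molecule, `[CH2:8]=[C:7](C)N`, is an alkene: C7 carries a methyl group and an amino group besides the double bond, and C8 is a methylene end with two hydrogens. The other molecule, `[H]/N=[CH:5]\N=N/[H]`, is an open chain with C5 as its one carbon atom. C5 bears H5, a double bond to a nitrogen carrying one hydrogen, and a single bond to a nitrogen of a nitrogen-nitrogen double bond, whose other nitrogen also carries one hydrogen. H5 is the sole hydrogen on carbon in this molecule. It goes to the substituted alkene carbon C7, and the methylene end C8 goes to C5. C7-C8, the double bond of the alkene, drops to a single bond. At the saddle point C5, H5, C7 and C8 form a ring of four atoms. In the product, `[H]/N=N\[C:5]([CH2:8][CH:7](C)N)=N\[H]`, C5 bears C8 in place of H5, C8 is a methylene link between C5 and C7, and C7 is a saturated carbon bearing the former H5 beside its methyl and amino groups.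

The geometries come from B3LYP-D3(BJ)/def2-SVP; the barriers, electronic energies in the gas phase, count from the separated molecules. +5.8 kcal/mol: by so much this step's barrier moves from B3LYP-D3(BJ)/def2-SVP, 34.5 kcal/mol, to ωB97M-V/def2-TZVP, 40.3 kcal/mol. Of its class 86 steps are computed alike: for them that move has a median of +3.6 kcal/mol, and eight of ten lie between +1.1 kcal/mol and +5.8 kcal/mol: this step lies at the upper edge of that span. Add the class's median to a barrier at B3LYP-D3(BJ)/def2-SVP: in eight of ten or more of these steps the sum lay within 2.5 kcal/mol of the barrier at ωB97M-V/def2-TZVP; on a next step of the class allow for as much. If nothing is added, this step's barrier at B3LYP-D3(BJ)/def2-SVP is 5.8 kcal/mol off the one at ωB97M-V/def2-TZVP; the class's median added gives a sum of 38.1 kcal/mol, 2.2 kcal/mol away: within the allowance. This step is one of the 86 steps counted.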